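`C[C:5](C)=[N+:7]=[N-:3].C[C:8](C)=[CH:9]CC#N>>C[C:5]1(C)[N:7]=[N:3][C@@H:9](CC#N)[C:8]1(C)C`

`C[C:5](C)=[N+:7]=[N-:3].C[C:8](C)=[CH:9]C1CC1>>C[C:5]1(C)[N:7]=[N:3][C@@H:9](C2CC2)[C:8]1(C)C`

Each of the two reactions drawn here, read from left to right, is a 1,3-dipolar cycloaddition of a diazo compound to an alkene.

The single change between the two structures sits on the alkene: C9 bears a cyanomethyl group in the cyanomethyl member and a cyclopropyl group in the cyclopropyl member. The cyanomethyl group is a methylene carbon attached to C9 and carrying a cyano group; the cyclopropyl group is a three-membered carbon ring attached to C9 through one ring carbon. Everything else is shared. The diazo compound has C5, bearing two methyl groups, doubly bonded to N7, the central nitrogen with a formal positive charge, which is doubly bonded to the terminal N3, with a formal negative charge. In the alkene, C8 bears two methyl groups and is doubly bonded to C9, which also bears one hydrogen. In both members two bonds form, C5-C8 and N3-C9, and none breaks; C5-N7 drops to a single bond and C8-C9 drops to a single bond. The changed group stands directly on C9, an atom of the new bond N3-C9. Each product is a five-membered ring of C5, N7, N3, C9 and C8, with a double bond between N7 and N3, two methyl groups on each of C5 and C8, and the changed group on C9, drawn as a stereocentre.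

The two barriers have the same kind of zero: the separated molecules; the numbers compared are barriers at B3LYP-D3(BJ)/def2-SVP in the gas phase; each structure is optimised at B3LYP-D3(BJ)/def2-SVP, and the harmonic frequencies are computed on it at the same level; two barriers that lie 1.0 kcal/mol or less apart count as too close to call; for the free energies every molecule counts as an ideal gas at 1 atm and 298.15 K; the free energy, unlike the electronic energy, counts that two separate molecules give up free motion to reach one saddle point. In electronic energy, the cyanomethyl member has a barrier of 10.6 kcal/mol and the cyclopropyl member one of 14.7 kcal/mol; between the two lies a gap of 4.1 kcal/mol, the cyanomethyl member being the lower. In free energy the calculation gives 27.4 kcal/mol for the cyanomethyl member and 29.7 kcal/mol for the cyclopropyl member, a gap of 2.3 kcal/mol with the cyanomethyl member as the lower. Between electronic energy and free energy the two barriers move by +16.8 kcal/mol (the cyanomethyl member) and +15.0 kcal/mol (the cyclopropyl member); the gap, the cyclopropyl member's barrier less the cyanomethyl member's, goes from +4.1 kcal/mol to +2.3 kcal/mol: a move of 1.8 kcal/mol. Over 144 counted pairs, made of 164 reactions of this class, 13.8 kcal/mol is the median size of a barrier's move and 0.6 kcal/mol that of a gap's; eight of ten gaps move by 0.9 kcal/mol or less; the order that is called in electronic energy, in 120 pairs, stands in free energy in 116, is turned round in none and is too close to call in 4; this pair is one of those counted. Should a further pair of this class come up, take the gap in electronic energy as the estimate of the gap in free energy, usually to within 0.9 kcal/mol; against a gap's 0.6 kcal/mol, a barrier's own median move is 13.8 kcal/mol: twice as much or more; how true the harmonic treatment is lies outside these numbers. This pair's gap moves by 1.8 kcal/mol, beyond the allowance of 0.9 kcal/mol; the cyanomethyl member has the lower barrier in electronic energy and in free energy alike: the order holds.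

How often such an estimate holds was counted on some computed cases of the class; for further cases it may hold less often.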